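`CC(C)O/[CH:9]=[CH:1]\[CH2:5][O:7][C:3]#[N:6]>>CC(C)O[C@@H:9]([CH:1]=[CH2:5])[N:6]=[C:3]=[O:7]`

`Fc1cccc(/[CH:9]=[CH:1]\[CH2:5][O:7][C:3]#[N:6])c1>>Fc1cccc([C@@H:9]([N:6]=[C:3]=[O:7])[CH:1]=[CH2:5])c1`

The two reactions drawn here belong to one class: read from left to right, each is a [3,3]-sigmatropic rearrangement of an allylic cyanate or thiocyanate to an isocyanate or isothiocyanate.

In both reactions the same six atoms take part: C9, C1, C5, O7, C3 and N6. Each reactant is an allylic cyanate in which a double bond joins C9 and C1, the methylene carbon C5 stands next to C1 and bears O7, and O7 carries the cyano group made up of C3 and N6. At the transition state these atoms form a ring of six atoms. The new bond is N6-C9, and the bond that breaks is O7-C5. Along the chain, C1-C9 drops to a single bond and C5-C1 rises to a double bond; C3-O7 rises to a double bond, and N6-C3, drawn as a triple bond in the reactant, is drawn as a double bond in the product. The one group that is changed sits on C9, an atom that gains a bond. The isopropoxy member has the isopropoxy group there, joined to C9 through its oxygen; the 3-fluorophenyl member has the 3-fluorophenyl group, joined through a ring carbon, with the fluorine two ring bonds from that carbon. In each product, C9 carries a hydrogen, the changed group, the isocyanate group of N6, C3 and O7, and a vinyl group of C1 and C5.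

A barrier means, for both members, the height above the reactant at its lowest located minimum; the barriers are given in electronic energy, in the gas phase; both levels use one set of geometries, optimised at B3LYP-D3(BJ)/def2-SVP; a gap is called only where it is larger than 1.0 kcal/mol.

At B3LYP-D3(BJ)/def2-SVP the barrier is 9.3 kcal/mol for the isopropoxy member and 14.7 kcal/mol for the 3-fluorophenyl member; the isopropoxy member's is the lower by 5.4 kcal/mol.

The isopropoxy member comes to a barrier of 13.1 kcal/mol at ωB97M-V/def2-TZVP, the 3-fluorophenyl member to one of 19.0 kcal/mol; the isopropoxy member's is the lower by 5.9 kcal/mol.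

Between B3LYP-D3(BJ)/def2-SVP and ωB97M-V/def2-TZVP the two barriers move by +3.8 kcal/mol (the isopropoxy member) and +4.3 kcal/mol (the 3-fluorophenyl member); taken as the 3-fluorophenyl member's barrier less the isopropoxy member's, the gap is +5.4 kcal/mol at B3LYP-D3(BJ)/def2-SVP and +5.9 kcal/mol at ωB97M-V/def2-TZVP, a move of 0.5 kcal/mol.

Across 209 counted pairs of 152 reactions in this class, the same change of level moves a barrier by 5.1 kcal/mol in the median and a pair's gap by 0.7 kcal/mol, sizes without sign; eight of ten gaps move by 1.5 kcal/mol or less; of the 143 pairs whose gap is called at B3LYP-D3(BJ)/def2-SVP, the order at ωB97M-V/def2-TZVP is the same in 128, the reverse in none and too close to call in 15; the count takes in this pair too.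

When a further pair of the class is taken up, the gap at ωB97M-V/def2-TZVP is estimated as the gap at B3LYP-D3(BJ)/def2-SVP, plus or minus 1.5 kcal/mol in eight cases of ten; a barrier by itself moves by 5.1 kcal/mol in the median, at least twice as far as a gap (0.7 kcal/mol); the 1.5 kcal/mol comes from the spread of the gaps' moves and says nothing of the error of either level.

For this pair the gap's move is 0.5 kcal/mol: within the 1.5 kcal/mol that covers eight cases of ten; the pair's order holds: the isopropoxy member has the lower barrier at B3LYP-D3(BJ)/def2-SVP and at ωB97M-V/def2-TZVP.

How often such an estimate holds was counted on some computed cases of the class; for further cases it may hold less often.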